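Notes to self on the fragmentation of `O=C(CC(O)C(=O)O)OO`. Start with what sits where, using the labelled drawing `O=[C:9](OO)[CH2:3][CH:7](O)[C:8](=O)O`. C9 is the carbonyl carbon of the peroxy acid group. It is bonded to the methylene carbon C3. C3 is bonded to C7, which carries a hydroxyl group and one hydrogen. C7 in turn holds C8, the carbon of the carboxylic acid group. The chain of reacting atoms therefore reads C9, C3, C7, C8, with the two acid-type carbons at its ends and the two saturated carbons in the middle.

The products are `[CH2:3]=[CH:7]O` and `O=[C:8](O)[C:9](=O)OO`. To get there, C3-C9 breaks and C7-C8 breaks, which frees the two middle carbons, and C7-C3 rises to a double bond. The two end carbons join up: C9-C8 forms, and that gives the second product with its peroxy acid and carboxylic acid groups side by side. At the saddle point the reacting atoms form a ring of four atoms, namely C9, C3, C7 and C8.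

The saddle point and the minima on both sides were optimised at B3LYP-D3(BJ)/def2-SVP in the gas phase. The other levels are single points on those geometries. Questions for myself: how high is the barrier of this step, and by how much does the number differ when the level is changed? How large is the reaction energy at each level?

Convention for these notes: energies are given in electronic energy at B3LYP-D3(BJ)/def2-SVP in the gas phase, unless something else is named, and a barrier is counted from the minimum at the reactant end of the path.

Shifts come ahead of the absolute values. For one set of single points, set against B3LYP-D3(BJ)/def2-SVP, B3LYP/def2-SVP//B3LYP-D3(BJ)/def2-SVP raises the barrier, counted from the minimum at the reactant end of the path, by 1.3 kcal/mol, both in electronic energy in the gas phase. For the other single-point level, set against B3LYP-D3(BJ)/def2-SVP, M06-2X/def2-TZVP//B3LYP-D3(BJ)/def2-SVP raises the barrier, counted from the minimum at the reactant end of the path, by 6.0 kcal/mol, both in electronic energy in the gas phase.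

Now the barriers themselves, same order of levels: on the geometries optimised at B3LYP-D3(BJ)/def2-SVP, the saddle point's and those of the minima on both sides, the barrier in electronic energy above the minimum at the reactant end of the path in the gas phase comes to 82.1 kcal/mol at B3LYP-D3(BJ)/def2-SVP, 83.4 kcal/mol at B3LYP/def2-SVP and 88.0 kcal/mol at M06-2X/def2-TZVP.

Reaction energies, kept apart from the barriers. At the geometry's own level the step has a reaction energy of 24.1 kcal/mol in electronic energy between the minima at the two ends of the path at B3LYP-D3(BJ)/def2-SVP in the gas phase. Next in the order of levels comes a reaction energy of 23.3 kcal/mol in electronic energy between the minima at the two ends of the path at B3LYP/def2-SVP//B3LYP-D3(BJ)/def2-SVP in the gas phase. The remaining set of single points comes out with a reaction energy of 26.4 kcal/mol in electronic energy between the minima at the two ends of the path at M06-2X/def2-TZVP//B3LYP-D3(BJ)/def2-SVP in the gas phase.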